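I start with the drawing: `C[Si](C)(C)[N:5]=[N+:7]=[N-:6].FC(F)(F)OC[C:8]#[CH:3]>>C[Si](C)(C)[n:5]1[n:7][n:6][c:8](COC(F)(F)F)[cH:3]1`. A trimethylsilyl group sits on N5. N6 ends the azide chain and carries no group. C3 bears one hydrogen. C8 carries a methylene, and that methylene leads through an oxygen to the trifluoromethyl group. So the silyl-bearing nitrogen goes to the hydrogen-bearing carbon. N5-C3 forms, and N6-C8 forms. The drawn product holds a ring of five atoms.

As drawn, from left to right, this step is a 1,3-dipolar cycloaddition of an azide to an alkyne.

What would one expect from these structures? The forecaster judged the trifluoromethoxymethyl group to be weakly withdrawing through its methylene. The forecaster thought that this should lower the alkyne orbitals slightly. The forecaster reasoned that neither partner would be strongly activated. The forecaster expected a concerted transition state with both fragments distorted. The forecaster also expected a large release of energy because two pi bonds would be traded for two sigma bonds in a new triazole ring. The forecaster thought the silyl group and the ether side chain would not change that release much.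

Now I need an energy. Here the level is ωB97M-V/def2-TZVP//B3LYP-D3(BJ)/def2-SVP in the gas phase, energies are told in electronic energy and a barrier is measured from the separated molecules, save where something else is named.

I take the bare climb first: the calculation has a 19.0 kcal/mol barrier in electronic energy above the separated molecules at ωB97M-V/def2-TZVP//B3LYP-D3(BJ)/def2-SVP in the gas phase.

The blind forecast of 27.0 kcal/mol for the barrier in electronic energy above the separated molecules at ωB97M-V/def2-TZVP//B3LYP-D3(BJ)/def2-SVP in the gas phase was 8.0 kcal/mol too high.

I move on to the next kind of energy. Adding the zero-point term, I write down a 19.5 kcal/mol barrier in electronic energy with zero-point energy above the separated molecules at ωB97M-V/def2-TZVP//B3LYP-D3(BJ)/def2-SVP in the gas phase.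

Enthalpy is next, and I note a 19.3 kcal/mol barrier in enthalpy above the separated molecules at ωB97M-V/def2-TZVP//B3LYP-D3(BJ)/def2-SVP in the gas phase.

Free energy comes after it, and here I find a 31.8 kcal/mol barrier in free energy (harmonic, 1 atm) above the separated molecules at ωB97M-V/def2-TZVP//B3LYP-D3(BJ)/def2-SVP in the gas phase.

Treating the low modes differently, I arrive at a 33.2 kcal/mol barrier in free energy (low modes after Grimme, 1 atm) above the separated molecules at ωB97M-V/def2-TZVP//B3LYP-D3(BJ)/def2-SVP in the gas phase.

One choice remains. A standard state names the concentration of each dissolved species at which a free energy is counted, by convention unit molarity.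

On that footing the harmonic treatment carries a 29.9 kcal/mol barrier in free energy (harmonic, 1 M) above the separated molecules at ωB97M-V/def2-TZVP//B3LYP-D3(BJ)/def2-SVP in the gas phase.

The low-mode treatment stands at a 31.3 kcal/mol barrier in free energy (low modes after Grimme, 1 M) above the separated molecules at ωB97M-V/def2-TZVP//B3LYP-D3(BJ)/def2-SVP in the gas phase.

Where does the count start? I have used the separated molecules so far. A second starting point is the complex that the two partners form.

From there I read a 22.9 kcal/mol barrier in electronic energy above the complex of the two partners at ωB97M-V/def2-TZVP//B3LYP-D3(BJ)/def2-SVP in the gas phase.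

The same start in free energy carries a 25.9 kcal/mol barrier in free energy (harmonic, 1 atm) above the complex of the two partners at ωB97M-V/def2-TZVP//B3LYP-D3(BJ)/def2-SVP in the gas phase.

Now I go to where the step leads.

The path ends with a reaction energy of -66.4 kcal/mol in electronic energy between the minima at the two ends of the path at ωB97M-V/def2-TZVP//B3LYP-D3(BJ)/def2-SVP in the gas phase.

The geometry level has a reaction energy of -64.8 kcal/mol in electronic energy between the minima at the two ends of the path at B3LYP-D3(BJ)/def2-SVP in the gas phase.

The separate molecules show a reaction energy of -70.3 kcal/mol in electronic energy between the separate, relaxed molecules of the two sides at ωB97M-V/def2-TZVP//B3LYP-D3(BJ)/def2-SVP in the gas phase.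

The blind forecast of -57.0 kcal/mol for the reaction energy in electronic energy between the separate, relaxed molecules of the two sides at ωB97M-V/def2-TZVP//B3LYP-D3(BJ)/def2-SVP in the gas phase was 13.3 kcal/mol too high.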